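As drawn, `CCC/[C:1](=[CH:5]/[CH:6]=[CH2:7])[CH:2]=[CH2:8]` is a chain of three double bonds. C1 sits in the middle of it and bears a propyl group and the vinyl group made of C2 and C8. On its other side C1 is doubly bonded to C5, and the chain runs on through C6 to the methylene end C7. The two ends of the triene, C7 and C8, are both unsubstituted methylene carbons.

What has to happen to reach `CCC[C:1]1=[CH:2][CH2:8][CH2:7][CH:6]=[CH:5]1`? C7-C8 forms, so a six-membered ring closes. C7-C6, C5-C1 and C2-C8 each drop to a single bond, while C6-C5 and C1-C2 each rise to a double bond. The propyl group stays on C1 and takes no part.

How high is the saddle point, and does the answer depend on how the height is counted? One convention comes ahead of any energy: unless something else is named, an energy here is an electronic energy at ωB97M-V/def2-TZVP on geometries from B3LYP-D3(BJ)/def2-SVP in the gas phase, and a barrier is counted from the reactant at its lowest located minimum. For the ring closure the calculation finds a barrier of 30.3 kcal/mol in electronic energy above the reactant at its lowest located minimum at ωB97M-V/def2-TZVP//B3LYP-D3(BJ)/def2-SVP in the gas phase.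

What does zero-point energy do to this height? With it included, the result is a barrier of 29.8 kcal/mol in electronic energy with zero-point energy above the reactant at its lowest located minimum at ωB97M-V/def2-TZVP//B3LYP-D3(BJ)/def2-SVP in the gas phase.

And the thermal terms? The next kind of energy yields a barrier of 29.2 kcal/mol in enthalpy above the reactant at its lowest located minimum at ωB97M-V/def2-TZVP//B3LYP-D3(BJ)/def2-SVP in the gas phase. Beyond that stands a barrier of 30.2 kcal/mol in free energy (harmonic, 1 atm) above the reactant at its lowest located minimum at ωB97M-V/def2-TZVP//B3LYP-D3(BJ)/def2-SVP in the gas phase.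

How are the softest vibrations handled? In the treatment after Grimme, the entropy of each vibration is placed between that of a harmonic oscillator and that of a free rotor, closer to the rotor the softer the vibration is, while zero-point energy and enthalpy remain harmonic. Treated in this way, the closure has a barrier of 30.4 kcal/mol in free energy (low modes after Grimme, 1 atm) above the reactant at its lowest located minimum at ωB97M-V/def2-TZVP//B3LYP-D3(BJ)/def2-SVP in the gas phase.

What do other levels make of the same geometries? Set side by side, on the geometries optimised at B3LYP-D3(BJ)/def2-SVP, the saddle point's and those of the minima on both sides, the barrier in electronic energy above the reactant at its lowest located minimum in the gas phase comes to 28.0 kcal/mol at B3LYP-D3(BJ)/def2-SVP, 29.2 kcal/mol at B3LYP/6-31G(d), 26.6 kcal/mol at PBE0-D3(BJ)/def2-SVP, 30.6 kcal/mol at ωB97X-D/def2-TZVP and 30.3 kcal/mol at ωB97M-V/def2-TZVP. Against the level of the geometry itself, going from B3LYP-D3(BJ)/def2-SVP to B3LYP/6-31G(d)//B3LYP-D3(BJ)/def2-SVP, in electronic energy in the gas phase, raises the barrier, counted from the reactant at its lowest located minimum, by 1.1 kcal/mol. Likewise, going from B3LYP-D3(BJ)/def2-SVP to PBE0-D3(BJ)/def2-SVP//B3LYP-D3(BJ)/def2-SVP, in electronic energy in the gas phase, lowers the barrier, counted from the reactant at its lowest located minimum, by 1.4 kcal/mol. Finally, going from B3LYP-D3(BJ)/def2-SVP to ωB97X-D/def2-TZVP//B3LYP-D3(BJ)/def2-SVP, in electronic energy in the gas phase, raises the barrier, counted from the reactant at its lowest located minimum, by 2.5 kcal/mol.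

Which value remains once the standard state is changed as well? The computed answer is a barrier of 30.4 kcal/mol in free energy (low modes after Grimme, 1 M) above the reactant at its lowest located minimum at ωB97M-V/def2-TZVP//B3LYP-D3(BJ)/def2-SVP in the gas phase.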